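How high is the barrier in this step? Take the drawing first, and the number will come at the end of the walk.

`[RhH2+:8]<-1<-2(<-[P:2](CC[P:5]1(C(C)C)C(C)C)(C(C)C)C(C)C)(<-[CH2:4]=[CH:7]2[O:3]C(N1c2c(c(C)ccc2)C(C[C@H]1C=C)=O)=O)<-[OH:1]C>>[RhH+:8]<-1(<-[P:2](C(C)C)(CC[P:5]1(C(C)C)C(C)C)C(C)C)(<-[OH:1]C)[C@@H:7]([CH3:4])[O:3]C(=O)N1c2c(C(C[C@H]1C=C)=O)c(C)ccc2`

The change drawn is an insertion of an alkene into one rhodium-hydrogen bond of a cationic dihydride. On the left, the alkene C7-C4 sits side-on on Rh8, beside H8 and a second hydrogen, with P2 and P5 tied into one chelate ring. The origin of energies and geometries is a neural network potential, OrbMol v2. At the start Rh8 holds bis(diisopropylphosphino)ethane and methanol. H1 sits on the methanol oxygen. C7 carries O3, the oxygen of a carbamate whose nitrogen belongs to a ring ketone fused to a benzene ring, with a vinyl group on the ring carbon beside that nitrogen. C4-H8 forms, and Rh8-H8 and Rh8-C4 pass into an agostic contact. In the end structure C7 is held to Rh8 by a single bond and also carries O3, a hydrogen and C4, which is now a methyl group. The second hydrogen, the methanol, the chelate ring and the fused rings stay in place from start to end.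

Which way does the alkene face at the start? At the start the alkene is already lined up with the bond from Rh8 to H8. Does the end structure tell the whole story of H8? The drawing leaves it out, but at the end H8 and C4 are still held by Rh8, an agostic contact. How many ligand arrangements were tried? One arrangement of the ligands was computed. And what of the charge? The complex is a cation with one charge, taken without a counterion.

Now the shape at the three points. How far does H8 travel from Rh8? At the outset Rh8-H8 is 1.57 Å, at the top 1.61 Å, at the finish 1.90 Å. Does Rh8 keep hold of C4? Rh8-C4 is 2.22 Å at the outset, 2.23 Å at the top and 2.35 Å at the finish. What happens inside the alkene? C7-C4 comes to 1.42 Å at the top, against 1.38 Å at the outset and 1.50 Å at the finish. Does Rh8 tighten on C7? Rh8-C7 is 2.12 Å at the top and 2.03 Å at the finish. Do the two phosphorus atoms respond alike? At the top Rh8-P2 comes to 2.36 Å; it is 2.40 Å at the outset and 2.25 Å at the finish. At the outset Rh8-P5 is 2.29 Å, at the top 2.33 Å, at the finish 2.38 Å. Where does H8 end up on C4? C4-H8 is 1.17 Å at the finish. No length is given for C4-H8 at the saddle point, where the method is less certain. Does H1 reach toward O3? H1···O3 is 2.1 Å at the top, against 2.2 Å at the outset and 2.0 Å at the finish.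

Then the energies. OrbMol v2 was fitted to ωB97M-V/def2-TZVPD, and a small network trained at this level on similar steps corrected the electronic energies. Zero-point energy is missing from the electronic energies, and a hydrogen moves in this step. The scale is gas-phase electronic energy, from the first minimum. Forward, the step crosses a 2.0 kcal/mol barrier. A single initial conformer underlies the barrier. The second minimum sits 5.7 kcal/mol below the first. That leaves 7.7 kcal/mol for the reverse step. In one direction, forward or back, the barrier is near the error of the method. The other steps of the cycle were left out.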